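The forecaster thought of one four-center exchange on seeing these structures. I begin there too. I read the drawing next: partner A is `[H]/N=[CH:4]/[N:1]=C`, which bears N1 and C4, and partner B is `N#[C:6][NH:5]N`, which bears N5 and C6. N1 is joined to C4 in partner A. N5 is joined to C6 in partner B. A terminal amino group stands on N5, and a methylene end stands on N1. Four bonds change. N5-C4 forms. C6-N1 forms. C4-N1 breaks. N5-C6 breaks. The reacting atoms C4, N1, C6 and N5 make a ring of four atoms at the transition state. That is my frame. I fix it and go on.

The forecaster reasoned that N5 should attack C4 and that N1 should attack C6 in a single event. The forecaster judged N5 to be a real nucleophile and C4 to be electrophilic. It argued that the lone pairs on both nitrogens should help the exchange. It reasoned that a four-membered cycle with two bonds breaking at once should still cost energy. From these two pulls it would settle on one figure for the barrier above the complex. It reasoned that the two ends should lie close in energy because like groups would be traded for like groups. It concluded that the transition state should be central. The forecaster expected N5-C4 to be stretched past a normal single bond at that point. It expected N5-C6 to start short and to stretch somewhat further than N5-C4.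

Now the energies. I fix the terms: energies are given in electronic energy at ωB97M-V/def2-TZVP//B3LYP-D3(BJ)/def2-SVP in the gas phase, unless something else is named, and a barrier is counted from the complex of the two partners. I begin with the cost of bending each partner into its transition-state shape. The electronic distortion energy of partner A at B3LYP-D3(BJ)/def2-SVP in the gas phase, 41.1 kcal/mol, is smaller than that of partner B, 59.1 kcal/mol. Next I want the whole balance for the separated molecules. The 41.1 kcal/mol of electronic energy to distort partner A, the 59.1 kcal/mol of electronic energy to distort partner B and the electronic interaction energy of -47.6 kcal/mol between them add up to the barrier of 52.6 kcal/mol in electronic energy above the separated molecules at B3LYP-D3(BJ)/def2-SVP in the gas phase. I now move the zero to the complex. The calculation gives a 66.5 kcal/mol barrier in electronic energy above the complex of the two partners at ωB97M-V/def2-TZVP//B3LYP-D3(BJ)/def2-SVP in the gas phase. The blind forecast of 38.0 kcal/mol for the barrier in electronic energy above the complex of the two partners at ωB97M-V/def2-TZVP//B3LYP-D3(BJ)/def2-SVP in the gas phase came out 28.5 kcal/mol too low. The two ends of the path come next. The step as a whole carries a reaction energy in electronic energy between the minima at the two ends of the path at ωB97M-V/def2-TZVP//B3LYP-D3(BJ)/def2-SVP in the gas phase that comes to -3.9 kcal/mol.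

Now the structure. I take the new bond on N5. The optimised structure has N5-C4 at 1.67 Å at the transition state, and the path runs on to N5-C4 at 1.36 Å at the product end of the path. The blind forecast of 1.72 Å for N5-C4 at the transition state came out 0.05 Å too long, which counts as a hit. I stay on N5 and take its old bond. The path starts from N5-C6 at 1.34 Å at the reactant end of the path and reaches N5-C6 at 1.64 Å at the transition state. The forecast of 1.85 Å for N5-C6 came out 0.21 Å too long. One pair remains. Here the geometry has C6-N1 at 1.44 Å and C4-N1 at 1.64 Å.

Which orbital pair stands closer? The gap from the HOMO of partner B to the LUMO of partner A at B3LYP-D3(BJ)/def2-SVP, 5.7 eV, is smaller than the gap from the HOMO of partner A to the LUMO of partner B at B3LYP-D3(BJ)/def2-SVP, 7.5 eV. I need one more convention for what comes now: by bond order is meant the Wiberg bond order in the IAO basis, by charge the IAO charge, at B3LYP-D3(BJ)/def2-SVP. Where does the charge go? Partner A has given up 0.10 e of charge at the transition state, and partner B has taken up 0.10 e of charge at the transition state.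

Now I ask how far each bond has come. N5-C4 stands at 52% of its change in bond order at the transition state, and C6-N1 stands at 73% of its change in bond order. For the two old bonds, C4-N1 stands at 42% of its change in bond order, and N5-C6 stands at 48% of its change in bond order. At the transition state, C6-N1 is further along than N5-C4. Along the path N5-C6 and C4-N1 change together. I look at the mean. The four forming and breaking bonds have made 54% of their change in bond order on average at the transition state, with a synchronicity of 0.88 at the transition state. The blind forecast that the transition state would be central holds: the transition state is central.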